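`C/[CH:7]=[CH:2]\OC(F)(F)F.Fc1cc(F)cc([C:3](=[O:4])[O:8][OH:9])c1>>C[C@@H:7]1[C@H:2](OC(F)(F)F)[O:9]1.Fc1cc(F)cc([C:3]([OH:4])=[O:8])c1`

`C/[CH:7]=[CH:2]\Cl.Fc1cc(F)cc([C:3](=[O:4])[O:8][OH:9])c1>>C[C@@H:7]1[C@H:2](Cl)[O:9]1.Fc1cc(F)cc([C:3]([OH:4])=[O:8])c1`

One class holds both reactions shown: taken from left to right as drawn, either one is an epoxidation of an alkene by a peracid (the Prilezhaev reaction).

One group separates the two reactions: C2 bears a trifluoromethoxy group in the trifluoromethoxy member and a chlorine atom in the chloro member. The left-hand side of each reaction holds two molecules. One is the alkene, with a double bond between C2 and C7, the carbon that carries a methyl group. The other is the peracid, a difluorinated benzene ring carrying C3; C3 is doubly bonded to O4 and singly bonded to O8, and a peroxy chain runs from O8 through O9 to H9. The right-hand side also holds two molecules: an epoxide, whose three-membered ring consists of C7, C2 and O9, and a carboxylic acid, in which the former H9 sits on O4. Three bonds are new on the right-hand side of both members: C7-O9 and C2-O9, which close the ring, and H9-O4. Two are gone: O9-H9 and O9-O8. C7-C2 drops to a single bond, as does C3-O4, and O8-C3 rises to a double bond. The changed group stands directly on C2, an atom whose bonds change, on both sides: on a carbon of the double bond on the left, on a ring carbon bonded to O9 on the right. In the trifluoromethoxy member the group's oxygen is the atom attached to C2, and the three fluorines lie further off, on the carbon bonded to that oxygen. In the chloro member the chlorine itself is attached to C2.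

Which member has the lower, that is the more negative, reaction energy is said only for differences above 1.0 kcal/mol; reactants and products keep the structures optimised at B3LYP-D3(BJ)/def2-SVP, where their harmonic frequencies are computed as well; the level B3LYP-D3(BJ)/def2-SVP and the gas phase are common to the four reaction energies; either member's reaction energy is a difference between the separate, relaxed molecules of the two sides: right-hand side less left-hand side; in the zero-point-corrected energy each molecule's electronic energy is raised by the zero-point energy of its harmonic vibrations.

In electronic energy the reaction energy of the trifluoromethoxy member is -52.4 kcal/mol and that of the chloro member -50.3 kcal/mol; the difference comes to 2.1 kcal/mol, and the lower value belongs to the trifluoromethoxy member.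

In the zero-point-corrected energy, -50.9 kcal/mol is computed as the reaction energy of the trifluoromethoxy member, -48.9 kcal/mol as that of the chloro member; the two differ by 2.0 kcal/mol, with the trifluoromethoxy member the lower.

Subtracting the trifluoromethoxy member's reaction energy from the chloro member's gives the energy of a formal exchange: the chloro member's reaction forwards, the trifluoromethoxy member's backwards.

Between electronic energy and the zero-point-corrected energy the shifts in reaction energy are +1.5 kcal/mol for the trifluoromethoxy member, +1.4 kcal/mol for the chloro member; that takes the difference from +2.1 kcal/mol to +2.0 kcal/mol: a change of 0.1 kcal/mol.

Within the class (570 counted pairs from 412 reactions), 0.1 kcal/mol is the median size of a difference's change, 1.5 kcal/mol that of a reaction energy's shift; in eight pairs out of ten the change is 0.2 kcal/mol or less; a lower member is named in electronic energy in 314 pairs; in the zero-point-corrected energy that member stays lower in 288, gives way in none, and the call is too close in 26; that count includes this pair.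

If the pair is a new one of this class, take the difference in the zero-point-corrected energy to be its value in electronic energy: within 0.2 kcal/mol of that value eight times out of ten; in 288 of the 314 ranked pairs the lower member stays the same; single reaction energies are shifted at least twice as much, 1.5 kcal/mol against 0.1 kcal/mol in the median; agreement between the two settings is counted; the accuracy of the harmonic treatment is a separate matter.

For this pair the rule is off by 0.1 kcal/mol, a miss within the 0.2 kcal/mol that covers eight pairs in ten; and the trifluoromethoxy member keeps the lower reaction energy from electronic energy to the zero-point-corrected energy.

How often such an estimate holds was counted on some computed cases of the class; for further cases it may hold less often.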